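`FC(F)(F)/[CH:5]=[CH:9]/[CH:8]=[CH2:7].O=C1C=C(Cl)C(=O)[CH:4]=[CH:3]1`

How much does the barrier of this step depend on the level of theory I pick?

Start with the ring of six reacting atoms at the saddle point: C3, C4, C5, C9, C8 and C7. Four of them come from `[CH2:7]=[CH:8]/[CH:9]=[CH:5]/C(F)(F)F`, the diene, which runs C5, C9, C8, C7. C5 carries the trifluoromethyl group and C7 is a methylene end. The other two, C3 and C4, are the double bond of `O=C1[CH:3]=[CH:4]C(=O)C(Cl)=C1` that has no chlorine on it. The chlorine stands on the second double bond of that ring, and this bond stays as drawn. Now read across to `O=C1C(Cl)=CC(=O)[C@@H:3]2[CH2:7][CH:8]=[CH:9][C@@H:5](C(F)(F)F)[C@H:4]12`. C7-C3 forms and C5-C4 forms, so two new bonds close the ring. C3-C4 drops to a single bond, C9-C5 and C7-C8 each drop to a single bond, and C8-C9 rises to a double bond. The step drawn here, read from left to right, is a Diels-Alder reaction. The saddle point is the exo one.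

The saddle point and the minima on both sides were optimised at B3LYP-D3(BJ)/def2-SVP, and every other level here is a single point on those geometries. The level is B3LYP-D3(BJ)/def2-SVP in the gas phase and the energies are given in electronic energy, unless something else is named; a barrier is counted from the separated molecules. Two questions are open. What does each of the other levels do to the barrier? And how high is the barrier at each level?

Take the shifts, and begin by changing the basis set alone: going from B3LYP-D3(BJ)/def2-SVP to B3LYP-D3(BJ)/def2-TZVP//B3LYP-D3(BJ)/def2-SVP, in electronic energy in the gas phase, raises the barrier, counted from the separated molecules, by 5.1 kcal/mol. Now swap the functional and keep the original basis set: going from B3LYP-D3(BJ)/def2-SVP to ωB97X-D/def2-SVP//B3LYP-D3(BJ)/def2-SVP, in electronic energy in the gas phase, raises the barrier, counted from the separated molecules, by 4.3 kcal/mol. Staying with that second functional, change the basis set: going from B3LYP-D3(BJ)/def2-SVP to ωB97X-D/def2-TZVP//B3LYP-D3(BJ)/def2-SVP, in electronic energy in the gas phase, raises the barrier, counted from the separated molecules, by 9.1 kcal/mol. One further basis set with the same functional remains: going from B3LYP-D3(BJ)/def2-SVP to ωB97X-D/6-311+G(d,p)//B3LYP-D3(BJ)/def2-SVP, in electronic energy in the gas phase, raises the barrier, counted from the separated molecules, by 7.1 kcal/mol.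

Now the barriers themselves, in the same order, beginning at the level of the geometry. The saddle point stands at a 12.0 kcal/mol barrier in electronic energy above the separated molecules at B3LYP-D3(BJ)/def2-SVP in the gas phase. The first single point has a 17.1 kcal/mol barrier in electronic energy above the separated molecules at B3LYP-D3(BJ)/def2-TZVP//B3LYP-D3(BJ)/def2-SVP in the gas phase. The second has a 16.3 kcal/mol barrier in electronic energy above the separated molecules at ωB97X-D/def2-SVP//B3LYP-D3(BJ)/def2-SVP in the gas phase. The third has a 21.1 kcal/mol barrier in electronic energy above the separated molecules at ωB97X-D/def2-TZVP//B3LYP-D3(BJ)/def2-SVP in the gas phase. The fourth has a 19.1 kcal/mol barrier in electronic energy above the separated molecules at ωB97X-D/6-311+G(d,p)//B3LYP-D3(BJ)/def2-SVP in the gas phase.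

What about the two ends of the step, the separated reactants and the product? Again in the same order, the geometry's own level comes with a reaction energy in electronic energy between the separate, relaxed molecules of the two sides at B3LYP-D3(BJ)/def2-SVP in the gas phase that comes to -44.7 kcal/mol. The first single point brings a reaction energy in electronic energy between the separate, relaxed molecules of the two sides at B3LYP-D3(BJ)/def2-TZVP//B3LYP-D3(BJ)/def2-SVP in the gas phase that comes to -34.8 kcal/mol. The second brings a reaction energy in electronic energy between the separate, relaxed molecules of the two sides at ωB97X-D/def2-SVP//B3LYP-D3(BJ)/def2-SVP in the gas phase that comes to -53.8 kcal/mol. The third brings a reaction energy in electronic energy between the separate, relaxed molecules of the two sides at ωB97X-D/def2-TZVP//B3LYP-D3(BJ)/def2-SVP in the gas phase that comes to -44.2 kcal/mol. The fourth brings a reaction energy in electronic energy between the separate, relaxed molecules of the two sides at ωB97X-D/6-311+G(d,p)//B3LYP-D3(BJ)/def2-SVP in the gas phase that comes to -47.2 kcal/mol.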